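Let us start with what is on the board: `C[SiH2:6][C:3](C1CCCC1)=[O:4]>>C[SiH2:6][O:4][C:3]C1CCCC1`. C3 is a carbonyl carbon, double-bonded to O4, and it carries the cyclopentyl ring and Si6. The cyclopentyl ring has five carbons. Si6 carries a methyl group and two hydrogens. On the right of the arrow, Si6 sits on O4, O4 joins C3, and C3 keeps the ring as its one other neighbour. So Si6-C3 breaks, Si6-O4 forms and C3-O4 drops to a single bond.

As drawn, from left to right, this step is a 1,2-shift of silicon from carbon to oxygen in an acylsilane.

What should we expect from these structures alone? The forecaster reasoned that silicon should prefer oxygen over carbon. It expected the new silicon-oxygen bond to be stronger than the silicon-carbon bond lost. It argued that the carbonyl pi bond would be sacrificed and a carbene created. It thought the oxygen lone pair should donate into the empty orbital on C3. It judged that making this carbene should still cost more than the silicon-oxygen bond returns. So it expected a clearly uphill step. The forecaster pictured silicon bridging between C3 and O4 at the transition state. It thought silicon should tolerate that bridging fairly well. It expected the reorganisation of the carbonyl pi system to add a cost of its own.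

Before we write any energy on the board, we fix our terms: here the level is ωB97M-V/def2-TZVP//B3LYP-D3(BJ)/def2-SVP in the gas phase, energies are told in electronic energy and a barrier is measured from the reactant at its lowest located minimum, save where something else is named.

Now the saddle point itself. For silicon passing from C3 to O4, the calculation finds a 30.3 kcal/mol barrier in electronic energy above the reactant at its lowest located minimum at ωB97M-V/def2-TZVP//B3LYP-D3(BJ)/def2-SVP in the gas phase. The blind forecast of 29.0 kcal/mol for the barrier in electronic energy above the reactant at its lowest located minimum at ωB97M-V/def2-TZVP//B3LYP-D3(BJ)/def2-SVP in the gas phase proved 1.3 kcal/mol too low, which counts as a hit.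

What do other levels say on the same structures? On the geometries optimised at B3LYP-D3(BJ)/def2-SVP, the saddle point's and those of the minima on both sides, the barrier in electronic energy above the reactant at its lowest located minimum in the gas phase comes to 38.0 kcal/mol at B3LYP-D3(BJ)/def2-SVP, 37.7 kcal/mol at PBE0-D3(BJ)/def2-SVP, 37.4 kcal/mol at ωB97X-D/6-311+G(d,p), 33.2 kcal/mol at ωB97X-D/def2-TZVP and 30.3 kcal/mol at ωB97M-V/def2-TZVP. We now read these values one at a time against the functional and basis set that made the geometries. Going from B3LYP-D3(BJ)/def2-SVP to PBE0-D3(BJ)/def2-SVP//B3LYP-D3(BJ)/def2-SVP, in electronic energy in the gas phase, moves the barrier, counted from the reactant at its lowest located minimum, by 0.3 kcal/mol: the two values count as about the same. Next on our list, going from B3LYP-D3(BJ)/def2-SVP to ωB97X-D/6-311+G(d,p)//B3LYP-D3(BJ)/def2-SVP, in electronic energy in the gas phase, moves the barrier, counted from the reactant at its lowest located minimum, by 0.6 kcal/mol: the two values count as about the same. And for the remaining comparison, going from B3LYP-D3(BJ)/def2-SVP to ωB97X-D/def2-TZVP//B3LYP-D3(BJ)/def2-SVP, in electronic energy in the gas phase, lowers the barrier, counted from the reactant at its lowest located minimum, by 4.8 kcal/mol.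

Where does the step lead us?

The path shows a reaction energy that comes to 26.8 kcal/mol in electronic energy between the minima at the two ends of the path at ωB97M-V/def2-TZVP//B3LYP-D3(BJ)/def2-SVP in the gas phase.

We also have a reaction energy that comes to 26.9 kcal/mol in electronic energy between the reactant and the product, each at its lowest located minimum at ωB97M-V/def2-TZVP//B3LYP-D3(BJ)/def2-SVP in the gas phase.

Our geometries come with a reaction energy that comes to 33.7 kcal/mol in electronic energy between the minima at the two ends of the path at B3LYP-D3(BJ)/def2-SVP in the gas phase.

The blind forecast of 15.0 kcal/mol for the reaction energy in electronic energy between the reactant and the product, each at its lowest located minimum at ωB97M-V/def2-TZVP//B3LYP-D3(BJ)/def2-SVP in the gas phase proved 11.9 kcal/mol too low.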